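`CO[C:6](C)=[C:7]=O.FC[CH:3]=[O:9]`

On C6 of the ketene sit a methoxy group and a methyl group, C7 carries the ketene oxygen, and in the aldehyde the carbonyl carbon C3 bears one hydrogen and a fluoromethyl group: `CO[C:6](C)=[C:7]=O.FC[CH:3]=[O:9]>>CO[C@@:6]1(C)[C:7](=O)[O:9][C@@H:3]1CF`. The step drawn here, read from left to right, is a [2+2] cycloaddition of a ketene with a carbonyl compound to a beta-lactone.

The ketene `CO[C:6](C)=[C:7]=O` contains a chain of three atoms, C6, C7 and the ketene oxygen, joined by two consecutive double bonds. C6 stands at one end of this chain, and its neighbours are C7, the oxygen of the methoxy group and the carbon of the methyl group. C7 stands between C6 and the ketene oxygen and has no further substituent. The partner `[O:9]=[CH:3]CF` is fluoroacetaldehyde, whose carbon-oxygen double bond joins C3 to O9. O9 is bonded to C3 alone. The fluorine stands on the methylene carbon attached to C3, and that carbon takes part in none of the bond changes. Each molecule supplies two adjacent reacting atoms: C6 and C7 from the ketene, C3 and O9 from the aldehyde.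

Two bonds form in this step. C6-C3 joins the substituted end of the ketene to the carbonyl carbon of the aldehyde, and C7-O9 joins the middle carbon of the ketene to the aldehyde oxygen. C6-C7 drops to a single bond, and C3-O9 drops to a single bond. The product `CO[C@@:6]1(C)[C:7](=O)[O:9][C@@H:3]1CF` has a new four-membered ring, running through C6, C7, O9 and C3. In this ring C6 carries the methoxy and methyl groups, C7 carries the doubly bonded ketene oxygen as the carbonyl carbon of a cyclic ester, O9 links C7 to C3, and C3 carries the hydrogen and the fluoromethyl group. C6 and C3 are stereocentres, each drawn with a defined configuration.

B3LYP-D3(BJ)/def2-SVP for energies, geometries and harmonic frequencies alike, ideal gases at 298.15 K and 1 atm each; in this class two molecules meet at the saddle point, and barriers count from the separated molecules. A Gibbs free energy of activation adds to the electronic barrier the changes in zero-point energy, thermal enthalpy and, times minus the temperature, entropy. The barrier goes from 9.7 kcal/mol in electronic energy to 25.4 kcal/mol in free energy: by +15.7 kcal/mol. The entropy term alone comes to +14.6 kcal/mol: at the saddle point two molecules move as one unit, and free motion has turned into vibration. Four in five of 380 counted reactions of the class show a correction from +13.6 kcal/mol to +15.1 kcal/mol, median +14.2 kcal/mol; here it lies over that range. For a further reaction of the class: its electronic barrier plus 14.2 kcal/mol, margin 0.9 kcal/mol: enough in at least four of five counted reactions. This reaction's own sum, 23.9 kcal/mol, misses the computed 25.4 kcal/mol by 1.5 kcal/mol: outside the margin.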